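The forecaster had the two drawn structures, the list of bonds that change, the method and the medium, and nothing else: no energy, no distance, no charge. The reaction as drawn is `[Cl-:7].COC(=O)[CH2:4][Cl:9]>>COC(=O)[CH2:4][Cl:7].[Cl-:9]`. A chloride ion comes to the methylene carbon C4, which sits next to the ester group. Cl7-C4 forms and C4-Cl9 breaks. What leaves is again a chloride ion, and what remains is the same chloroacetate ester as at the start. To fix the names, partner A is `[Cl-]`, which bears Cl7, and partner B is `COC(=O)CCl`, which bears C4 and Cl9.

From this the forecaster reasoned that the attack would come from the back side of C4. The forecaster argued that the saddle point should be symmetric, since the entering and the leaving group are the same element and the product is the same compound as the starting material. Both partial bonds were therefore expected to be equally stretched, and a saddle point lying midway between identical ends would by definition be central. For the distances the forecaster assumed an ordinary single bond from carbon to chlorine as the starting value, and it reasoned that each partial bond would be stretched by a set fraction of that. For the barrier the forecaster thought that the neighbouring carbonyl would spread out the charge gathering at C4 and so make the climb easier than for a plain methyl chloride. The forecaster judged that the ester carbon would do no serious harm to the approach. It reasoned further that the polar medium should stabilise the free chloride ion better than the saddle point with its spread-out charge, so that the climb from the complex would cost a meaningful amount of energy.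

Now to the optimised structures, geometry to begin with. At the start the old bond has a C4-Cl9 distance of 1.82 Å at the reactant end of the path. The saddle point, identified by a single imaginary frequency of 415i cm-1, has a Cl7-C4 distance of 2.37 Å at the transition state. The forecast of 2.35 Å for Cl7-C4 was 0.02 Å too short, which counts as a hit. The departing chlorine stands at a C4-Cl9 distance of 2.37 Å. On this bond, the forecast of 2.35 Å for C4-Cl9 was 0.02 Å too short, which counts as a hit.

How far have the two bonds come by then? A word on definitions: the charges are IAO charges and the bond orders are of Wiberg's kind, in the IAO basis, at B3LYP-D3(BJ)/ma-def2-SVP (with p functions on hydrogen). In the calculation, Cl7-C4 stands at 43% of its change in bond order at the transition state, and C4-Cl9 stands at 57% of its change in bond order. Over the pair, on average the two forming and breaking bonds stand at 50% of their change in bond order. As for where the saddle point lies, the blind forecast that the transition state would be central holds: the transition state is central.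

That leaves the height of the climb. The convention is this: unless something else is named, an energy here is an electronic energy at ωB97M-V/def2-TZVP on geometries from B3LYP-D3(BJ)/ma-def2-SVP (with p functions on hydrogen) in a conductor-like polarizable continuum model of acetonitrile, and a barrier is counted from the complex of the two partners; the geometries were optimised in that medium too. The cheaper functional used for the geometries returns a 14.6 kcal/mol barrier in electronic energy above the complex of the two partners at B3LYP-D3(BJ)/ma-def2-SVP (with p functions on hydrogen) in a conductor-like polarizable continuum model of acetonitrile. The reference method comes out with a 19.9 kcal/mol barrier in electronic energy above the complex of the two partners at ωB97M-V/def2-TZVP//B3LYP-D3(BJ)/ma-def2-SVP (with p functions on hydrogen) in a conductor-like polarizable continuum model of acetonitrile. The blind forecast of 18.0 kcal/mol for the barrier in electronic energy above the complex of the two partners at ωB97M-V/def2-TZVP//B3LYP-D3(BJ)/ma-def2-SVP (with p functions on hydrogen) in a conductor-like polarizable continuum model of acetonitrile was 1.9 kcal/mol too low, which counts as a hit.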